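The bonds to make and break stand in this reaction: `c1coc([S@@:8]([S:2][CH3:1])=[O:3])c1>>[CH2:1]=[S:2].c1coc([S:8][OH:3])c1`. The step drawn here, read from left to right, is a syn elimination of a thiosulfinate over five centres, giving a thiocarbonyl compound and a sulfenic acid. H1-O3 has to form, while H1-C1 and S2-S8 have to break. The starting material, `[CH3:1][S:2][S@@:8](=[O:3])c1ccco1`, has two sulfur atoms joined to each other. S2 carries the methyl group, whose carbon is C1 and which supplies H1. S8 carries three groups as drawn: O3 through a double bond, S2, and a furan ring through the ring carbon next to the ring oxygen. The products are `[CH2:1]=[S:2]`, in which C1-S2 rises to a double bond and C1 bears two hydrogens, and `[OH:3][S:8]c1ccco1`, in which O3 bears the former H1 and has a single bond to S8, the sulfur on the furan ring. In this class one molecule passes through the saddle point; its barriers here are measured from the reactant at its lowest located minimum, at B3LYP-D3(BJ)/def2-SVP, gas phase, on that level's own geometries and harmonic frequencies. At absolute zero the vibrations still hold energy, the zero-point energy; its change up to the saddle point corrects the electronic barrier. -3.5 kcal/mol: that is the correction of this step, whose barrier is 17.6 kcal/mol in electronic energy and 14.1 kcal/mol with zero-point energy. Four in five of 32 counted steps of the class show a correction from -3.7 kcal/mol to -3.3 kcal/mol, median -3.6 kcal/mol; this step's correction lies inside that range. With 3.6 kcal/mol taken off, the electronic barrier met the barrier with zero-point energy within 0.3 kcal/mol in at least four of five counted steps; the same serves for a further step of the class. 17.6 kcal/mol less 3.6 kcal/mol leaves 14.0 kcal/mol; computed: 14.1 kcal/mol; the gap, 0.1 kcal/mol, lies inside the margin.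

How often such an estimate holds was counted on some computed cases of the class; for further cases it may hold less often.

The def2-SVP basis is too small for the bonds of oxidised sulfur. With the geometries unchanged, a better level, ωB97M-V/def2-TZVP, gives this step an electronic barrier of 29.5 kcal/mol.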